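Let us start with what the drawings give us. On the board we have two dipoles, `[O-:3][N+:4]#[C:2]Cl` and `[CH:2]#[N+:4][O-:3]`, and one alkene, `[CH2:5]=[CH:7]C(=O)c1ccco1`. The alkene has a furan-bearing ketone on C7 and a bare methylene end at C5. Two bonds form, C2-C7 and O3-C5, and a ring of five atoms closes, with C7-C5 dropping to a single bond and C2-N4 to a double bond. The one thing we change is the group on C2: chlorine in the chloro member, hydrogen in the hydrogen member. That group sits directly on an atom that gains a bond.

From the structures alone, one would expect this group to matter. The forecaster reasoned that chlorine would pull electron density out of the dipole and weaken its main interaction with the alkene. It expected a costly contact between the chlorine and the ketone side of the alkene. It thought that a group on C2 would also make the bending of the linear dipole costlier. The forecaster concluded that the hydrogen member should have the lower barrier, and it guessed a definite gap in that direction.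

The level is ωB97M-V/def2-TZVP//B3LYP-D3(BJ)/def2-SVP in the gas phase and the energies are given in electronic energy, unless something else is named; a barrier is counted from the separated molecules. The blind forecast that the hydrogen member would have the lower barrier does not hold: the barrier in electronic energy above the separated molecules at ωB97M-V/def2-TZVP//B3LYP-D3(BJ)/def2-SVP in the gas phase for the hydrogen member, 12.1 kcal/mol, is higher than that for the chloro member, 6.7 kcal/mol. As to the size of the gap, the blind forecast of 2.0 kcal/mol for the gap by which the hydrogen member would lie below the other, both barriers taken in electronic energy above the separated molecules at ωB97M-V/def2-TZVP//B3LYP-D3(BJ)/def2-SVP in the gas phase, came out 7.4 kcal/mol too large. For the change on C2, the barrier in electronic energy above the separated molecules at ωB97M-V/def2-TZVP//B3LYP-D3(BJ)/def2-SVP in the gas phase of the chloro member lies 5.4 kcal/mol below that of the hydrogen member.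

Now we look at each transition state, where the reacting atoms form a ring of five atoms and the ketone's carbonyl group is s-cis to the reacting C7-C5 double bond. The changed group stands on C2. The bond to ask about next is therefore C2-C7. In the optimised structures, C2-C7 at the transition state of the hydrogen member, 2.23 Å, is shorter than that bond at the transition state of the chloro member, 2.33 Å. We want bond orders as well, and the bond orders are of Wiberg's kind, in the IAO basis, at B3LYP-D3(BJ)/def2-SVP. On that count, the share of its change in bond order that C2-C7 has made at the transition state of the hydrogen member, 29%, is larger than that at the transition state of the chloro member, 23%.

Then we go to the oxygen end of the dipole, where O3-C5 forms. At this bond, the two members are about the same in the O3-C5 distance and the share of its change in bond order that O3-C5 has made, all at the transition state. How evenly do the two new bonds grow within each member? C2-C7 and O3-C5 are about equally far along at the transition state of the hydrogen member, and at the transition state of the chloro member, O3-C5 and C2-C7 are about equally far along. The transition state is early in both members.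

Let us follow the step to its end. With the five-membered rings closed, the reaction energy in electronic energy between the separate, relaxed molecules of the two sides at ωB97M-V/def2-TZVP//B3LYP-D3(BJ)/def2-SVP in the gas phase for the chloro member, -57.7 kcal/mol, is lower than that for the hydrogen member, -46.7 kcal/mol. We also have a second pair of barriers to put on the board: the barrier in electronic energy above the separated molecules at B3LYP-D3(BJ)/def2-SVP in the gas phase for the chloro member, 1.8 kcal/mol, is lower than that for the hydrogen member, 8.3 kcal/mol.

And the C2-C7 distance at the transition state: how does it go with the barrier in this pair?

In this pair the lower barrier in electronic energy above the separated molecules at ωB97M-V/def2-TZVP//B3LYP-D3(BJ)/def2-SVP in the gas phase goes with the longer C2-C7 distance at the transition state.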